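Question: for the cycloaddition of `Cl[C:2]1=[CH:7][CH:3]=[CH:8]C1` with `[CH2:9]=[CH:1]C=O`, how high is the barrier, and what does that number depend on?

Start from the structures as drawn. The diene is a five-membered carbon ring, and chlorine sits on C2, one end of the diene unit; the other end, C8, carries only hydrogen. In the alkene partner the aldehyde group sits on C1, while C9 is a plain methylene end. The new bonds are C2-C1 and C8-C9, both of which form in this step. C7-C3 rises to a double bond. C2-C7, C3-C8 and C1-C9 each drop to a single bond. The reacting atoms make a ring of six at the transition state, which is endo, with the aldehyde partner s-cis. The product is `O=C[C@@H]1C[C@@H]2C=C[C@@]1(Cl)C2`, with chlorine on a carbon that now has four carbon or chlorine neighbours.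

From these structures the forecaster reasoned that the aldehyde group should make the alkene a good partner for the ring diene. It reasoned that chlorine on C2 should make the diene somewhat poorer as a nucleophile, so that the barrier would lie a little above that of the unsubstituted ring. For the reaction energy the forecaster argued that trading two pi bonds for two sigma bonds should release much energy, and that the chlorine would not reverse this.

Now the convention: barriers are counted from the separated molecules; unless something else is named they are given in electronic energy, in the gas phase, at ωB97M-V/def2-TZVP//B3LYP-D3(BJ)/def2-SVP. With it, the saddle point has a barrier in electronic energy above the separated molecules at ωB97M-V/def2-TZVP//B3LYP-D3(BJ)/def2-SVP in the gas phase that comes to 12.2 kcal/mol. On this height, the blind forecast of 15.0 kcal/mol for the barrier in electronic energy above the separated molecules at ωB97M-V/def2-TZVP//B3LYP-D3(BJ)/def2-SVP in the gas phase was 2.8 kcal/mol too high. The product side closes with a reaction energy in electronic energy between the separate, relaxed molecules of the two sides at ωB97M-V/def2-TZVP//B3LYP-D3(BJ)/def2-SVP in the gas phase that comes to -30.3 kcal/mol. The blind forecast of -31.0 kcal/mol for the reaction energy in electronic energy between the separate, relaxed molecules of the two sides at ωB97M-V/def2-TZVP//B3LYP-D3(BJ)/def2-SVP in the gas phase was 0.7 kcal/mol too low, which counts as a hit.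

The starting point of the count comes next. The two partners form a complex on the way to the saddle point, and counting from it yields a barrier in electronic energy above the complex of the two partners at ωB97M-V/def2-TZVP//B3LYP-D3(BJ)/def2-SVP in the gas phase that comes to 15.3 kcal/mol. At the level of the geometry itself, counted from the complex of the two partners the barrier in electronic energy at B3LYP-D3(BJ)/def2-SVP in the gas phase is 5.3 kcal/mol higher than counted from the separated molecules. Keep basis-set superposition in mind: with a double-zeta basis, partners that sit close use each other's basis functions, so the complex and the saddle point both come out a few kcal/mol too low relative to the separated molecules.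

Then the level of theory: on the geometries optimised at B3LYP-D3(BJ)/def2-SVP, the saddle point's and those of the minima on both sides, the barrier in electronic energy above the separated molecules in the gas phase comes to 5.6 kcal/mol at B3LYP-D3(BJ)/def2-SVP, 3.3 kcal/mol at PBE0-D3(BJ)/def2-SVP, 6.7 kcal/mol at PBE0-D3(BJ)/def2-TZVP, 13.9 kcal/mol at ωB97X-D/def2-TZVP and 12.2 kcal/mol at ωB97M-V/def2-TZVP. Taken one at a time, set against B3LYP-D3(BJ)/def2-SVP, PBE0-D3(BJ)/def2-SVP//B3LYP-D3(BJ)/def2-SVP lowers the barrier, counted from the separated molecules, by 2.3 kcal/mol, both in electronic energy in the gas phase. With the triple-zeta basis, set against B3LYP-D3(BJ)/def2-SVP, PBE0-D3(BJ)/def2-TZVP//B3LYP-D3(BJ)/def2-SVP raises the barrier, counted from the separated molecules, by 1.1 kcal/mol, both in electronic energy in the gas phase. Finally, set against B3LYP-D3(BJ)/def2-SVP, ωB97X-D/def2-TZVP//B3LYP-D3(BJ)/def2-SVP raises the barrier, counted from the separated molecules, by 8.3 kcal/mol, both in electronic energy in the gas phase.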